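Two bonds have to form in `COC(=O)[c:2]1nc[cH:6][n:7][n:4]1.c1cncc([C:1]#[CH:5])c1>>COC(=O)[c:2]1nc[cH:6][cH:5][c:1]1-c1cccnc1.[N:7]#[N:4]`, C2-C1 and C6-C5, and two have to break, C2-N4 and N7-C6. The six-membered ring of `COC(=O)[c:2]1nc[cH:6][n:7][n:4]1` holds three nitrogen atoms, and the ester group stands on C2. C2 and C6 are linked through N4 and N7 on one side of the ring and through the remaining nitrogen and carbon on the other. In `[CH:5]#[C:1]c1cccnc1`, C1 carries the pyridine ring and C5 carries a hydrogen. The two alkyne carbons bridge C2 and C6, N4 and N7 leave as `N#N`, and a new six-membered ring remains in `COC(=O)c1ncccc1-c1cccnc1`, with the ester group and the pyridine ring on neighbouring carbons.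

The step drawn here, read from left to right, is a Diels-Alder reaction of a triazine or pyridazine with an alkyne in which dinitrogen leaves in the same kinetic step. From the saddle point the path followed at this level leads down to the aromatic ring and N2 and passes the bicyclic adduct's geometry without stopping at a minimum.

The saddle point and the minima on both sides were optimised at B3LYP-D3(BJ)/def2-SVP, and every other level named below is a single point on those geometries. How high is the barrier at the geometry's own level, and what energy separates the two sides of the equation? Unless something else is named, an energy here is an electronic energy at B3LYP-D3(BJ)/def2-SVP in the gas phase, and a barrier is counted from the separated molecules. The calculation gives a barrier in electronic energy above the separated molecules at B3LYP-D3(BJ)/def2-SVP in the gas phase that comes to 13.3 kcal/mol. For the whole step it gives a -99.8 kcal/mol reaction energy in electronic energy between the separate, relaxed molecules of the two sides at B3LYP-D3(BJ)/def2-SVP in the gas phase.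

What becomes of these two numbers at M06-2X/6-31G(d)? On the same geometries the calculation yields a barrier in electronic energy above the separated molecules at M06-2X/6-31G(d)//B3LYP-D3(BJ)/def2-SVP in the gas phase that comes to 17.4 kcal/mol. The two sides of the equation stand apart by a -101.3 kcal/mol reaction energy in electronic energy between the separate, relaxed molecules of the two sides at M06-2X/6-31G(d)//B3LYP-D3(BJ)/def2-SVP in the gas phase. Going from B3LYP-D3(BJ)/def2-SVP to M06-2X/6-31G(d)//B3LYP-D3(BJ)/def2-SVP, in electronic energy in the gas phase, raises the barrier, counted from the separated molecules, by 4.1 kcal/mol.

The next name on the list of levels is ωB97X-D, taken with one basis set and then with another. Which numbers belong to ωB97X-D/def2-SVP? On the same geometries the step shows a barrier in electronic energy above the separated molecules at ωB97X-D/def2-SVP//B3LYP-D3(BJ)/def2-SVP in the gas phase that comes to 18.3 kcal/mol. The whole step comes out with a -102.3 kcal/mol reaction energy in electronic energy between the separate, relaxed molecules of the two sides at ωB97X-D/def2-SVP//B3LYP-D3(BJ)/def2-SVP in the gas phase. Going from B3LYP-D3(BJ)/def2-SVP to ωB97X-D/def2-SVP//B3LYP-D3(BJ)/def2-SVP, in electronic energy in the gas phase, raises the barrier, counted from the separated molecules, by 5.0 kcal/mol.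

One level remains, ωB97X-D/def2-TZVP, and the question is the same. On those geometries the calculation arrives at a barrier in electronic energy above the separated molecules at ωB97X-D/def2-TZVP//B3LYP-D3(BJ)/def2-SVP in the gas phase that comes to 22.4 kcal/mol. The two sides of the equation are separated by a -101.7 kcal/mol reaction energy in electronic energy between the separate, relaxed molecules of the two sides at ωB97X-D/def2-TZVP//B3LYP-D3(BJ)/def2-SVP in the gas phase. Going from B3LYP-D3(BJ)/def2-SVP to ωB97X-D/def2-TZVP//B3LYP-D3(BJ)/def2-SVP, in electronic energy in the gas phase, raises the barrier, counted from the separated molecules, by 9.1 kcal/mol.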